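Two paths leave from the same pair of molecules, `CC(=O)[N-:7]/[N+:2](C)=[N:3]/C` and `COC(=O)C[C:4]#[CH:5]`, and what differs between them is the pairing of their ends. The first molecule is a chain of three nitrogen atoms. N7 carries the acetyl group and the formal negative charge, N2 carries a methyl group and the formal positive charge, and N3 carries the second methyl group and is joined to N2 by a double bond. The second molecule is a terminal alkyne. C5 carries the hydrogen atom, and C4 carries the methylene group of the methyl ester side chain. Each end of the nitrogen chain can bond to either alkyne carbon, and two pairings exist.

Path 2 is drawn as `CC(=O)[N-:7]/[N+:2](C)=[N:3]/C.COC(=O)C[C:4]#[CH:5]>>COC(=O)C[C:4]1=[CH:5][N:7](C(C)=O)[N:2](C)[N:3]1C`. Here two bonds form, N3-C4 and N7-C5. Path 1 is drawn as `CC(=O)[N-:7]/[N+:2](C)=[N:3]/C.COC(=O)C[C:4]#[CH:5]>>COC(=O)C[C:4]1=[CH:5][N:3](C)[N:2](C)[N:7]1C(C)=O`. Here too two bonds form, N3-C5 and N7-C4. In both paths N3-N2 drops to a single bond, and the carbon-carbon triple bond becomes a double bond. The three nitrogen atoms and the two alkyne carbons end up in one five-membered ring on either path. The products differ in the placing of the substituents. In the product of path 2, `COC(=O)C[C:4]1=[CH:5][N:7](C(C)=O)[N:2](C)[N:3]1C`, the acetyl-bearing N7 is bonded to C5, the ring carbon with the hydrogen atom, and N3 is bonded to C4, the ring carbon with the ester side chain. In the product of path 1, `COC(=O)C[C:4]1=[CH:5][N:3](C)[N:2](C)[N:7]1C(C)=O`, N7 is bonded to C4 and N3 to C5.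

Three questions stand open. How far have the new bonds come at each transition state? How high is each barrier? And does the calculation separate the two paths at all?

Path 2 comes first. In its optimised geometry, N3-C4 at the transition state of path 2, 2.25 Å, is longer than N7-C5, 2.06 Å. Bond length is one measure of a forming bond, and the change in bond order along the path is another. The bond orders are of Wiberg's kind, in the IAO basis, at B3LYP-D3(BJ)/def2-SVP. On that second measure, N3-C4 stands at 27% of its change in bond order at the transition state of path 2, and N7-C5 stands at 34% of its change in bond order.

Path 1 has the other pairing, and the same two measures apply to it. In its optimised geometry, N3-C5 at the transition state of path 1, 1.99 Å, is shorter than N7-C4, 2.27 Å. In terms of bond order, N3-C5 stands at 37% of its change in bond order at the transition state of path 1, and N7-C4 stands at 27% of its change in bond order.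

The second question concerns energy. Barriers are counted from the separated molecules; unless something else is named they are given in electronic energy, in the gas phase, at ωB97M-V/def2-TZVP//B3LYP-D3(BJ)/def2-SVP. With that convention in place, the two paths can stand side by side. The barrier in electronic energy above the separated molecules at ωB97M-V/def2-TZVP//B3LYP-D3(BJ)/def2-SVP in the gas phase on path 1, 13.0 kcal/mol, and that on path 2, 12.4 kcal/mol, are about the same. Put as a single gap, the barrier in electronic energy above the separated molecules at ωB97M-V/def2-TZVP//B3LYP-D3(BJ)/def2-SVP in the gas phase of path 2 and that of path 1 lie 0.6 kcal/mol apart, which counts as about the same. On the third question, path 2 and path 1 lie too close to name a winner.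

What, then, sets the two transition states apart? One thing to ask is where each lies between the starting molecules and the products. On this point, the transition state is early in both paths. The two products carry their substituents in different places, and each has its own energy relative to the starting molecules. The reaction energy in electronic energy between the separate, relaxed molecules of the two sides at ωB97M-V/def2-TZVP//B3LYP-D3(BJ)/def2-SVP in the gas phase on path 2, -66.5 kcal/mol, is higher than that on path 1, -68.5 kcal/mol. One comparison remains, taken with the method that produced the geometries. The barrier in electronic energy above the separated molecules at B3LYP-D3(BJ)/def2-SVP in the gas phase on path 1, 5.0 kcal/mol, and that on path 2, 4.9 kcal/mol, are about the same.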